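In the drawing `C/[N:2]=[C:4](\c1ccc(-c2ccco2)cc1)[N:1]=[N+:7]=[N-:9]>>C[n:2]1[c:4](-c2ccc(-c3ccco3)cc2)[n:1][n:7][n:9]1`, a methyl group sits on N2, an aryl group sits on C4, and C4 also carries the azide group, whose three nitrogens run N1, N7, N9 outward from that carbon. As drawn, from left to right, this step is an azide-tetrazole ring closure. The molecule on the left has no ring at its reacting atoms: N2 and C4 share a double bond, which makes N2 an imine nitrogen, and N1 is the azide nitrogen joined to C4. The aryl group is a benzene ring with a furan ring on the position opposite the one bonded to C4, attached through the furan carbon next to the ring oxygen. The azide group is drawn with a double bond on each side of N7, a formal positive charge on N7 and a formal negative charge on the terminal N9. The molecule on the right is a neutral tetrazole, a ring of five atoms in the sequence N2, C4, N1, N7, N9, with C4 as its one carbon. The one new bond is N2-N9, which closes that ring and gives N2 three bonded neighbours: the methyl carbon, C4 and N9. As drawn, the step breaks no bond outright. Written with localised bonds, N2-C4 and N1-N7 drop to single bonds and C4-N1 rises to a double bond. The formal charges on N7 and N9 are gone on the product side. The energies are electronic, in the gas phase; both levels are run on one set of geometries, from B3LYP-D3(BJ)/def2-SVP; reaction energies are differences between the reactant and the product, each at its lowest located minimum. From M06-2X/def2-TZVP to ωB97M-V/def2-TZVP this step's reaction energy goes from -20.9 kcal/mol to -23.5 kcal/mol: the reaction energy shifts by -2.6 kcal/mol. Within the class, over 401 counted steps, shifts run from -2.9 kcal/mol to -2.2 kcal/mol in eight cases of ten, with a median of -2.4 kcal/mol; this step is among those counted and lies inside that span. As to a further step of the class, take 2.4 kcal/mol off its reaction energy at M06-2X/def2-TZVP to estimate the one at ωB97M-V/def2-TZVP, allowing 0.5 kcal/mol (how far that span reaches from its median); that margin is on the change of level alone. Worked on this step, -20.9 kcal/mol less 2.4 kcal/mol makes -23.3 kcal/mol; the calculation at ωB97M-V/def2-TZVP has -23.5 kcal/mol, 0.2 kcal/mol away, inside the margin.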